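The bonds to be made and broken can be read from the labels of the drawn reaction, `C[S@:5](=[O:4])[CH2:8][CH2:3]c1cccc(Cl)c1>>C[S:5][OH:4].Clc1cccc([CH:3]=[CH2:8])c1`. As drawn, from left to right, this step is a sulfoxide syn elimination. The reactant is one neutral molecule, `C[S@:5](=[O:4])[CH2:8][CH2:3]c1cccc(Cl)c1`, and its sulfur atom S5 is a stereocentre, with its configuration specified in the drawing. S5 bears a methyl group, the oxygen atom O4 through a double bond, and the methylene carbon C8. C8 is joined to C3, another methylene carbon, and this two-carbon chain links the sulfur to a benzene ring. The ring carries a chlorine atom meta to the chain. C3 holds the ring, C8 and two hydrogen atoms, of which H3 is the one that moves. C8 holds two hydrogen atoms as well, and these stay in place. O4 has S5 as its sole bonded neighbour in the reactant. Reading from left to right, two bonds break, H3-C3 and C8-S5. One bond forms, H3-O4. C3-C8 rises to a double bond, and S5-O4 drops to a single bond. S5 and O4 remain bonded to each other, the methyl group remains on S5, and the chlorinated ring remains on C3. The right side holds two molecules. One is the sulfenic acid `CSO`, in which the sulfur atom has two neighbours and is a stereocentre no longer. The other is the styrene `C=Cc1cccc(Cl)c1`, with a terminal alkene as its new feature. Both barriers count from the reactant at its lowest located minimum, at B3LYP-D3(BJ)/def2-SVP in the gas phase, with geometries and harmonic frequencies of that level; in this class one molecule passes through the saddle point. Added here is the change in zero-point energy, the energy that a molecule's vibrations keep even at absolute zero. 23.5 kcal/mol in electronic energy, 19.3 kcal/mol with zero-point energy: a correction of -4.2 kcal/mol. 66 reactions of the class are counted: their median correction is -4.0 kcal/mol, and four of five run from -4.3 kcal/mol to -3.6 kcal/mol. For a further reaction of the class: its electronic barrier less 4.0 kcal/mol, margin 0.4 kcal/mol: enough in at least four of five counted reactions. What the median correction gives here, 19.5 kcal/mol, misses the computed 19.3 kcal/mol by 0.2 kcal/mol: inside the margin. B3LYP-D3(BJ)/def2-SVP puts this step's electronic barrier too low: on the same geometries ωB97M-V/def2-TZVP gives 33.8 kcal/mol.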